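`CC[N+:1](=[CH2:2])[O-:9].C1[CH:3]=[CH:4]1>>CC[N:1]1[CH2:2][C@H:3]2C[C@H:4]2[O:9]1`

`COC(=O)C[N+:1](=[CH2:2])[O-:9].C1[CH:3]=[CH:4]1>>COC(=O)C[N:1]1[CH2:2][C@H:3]2C[C@H:4]2[O:9]1`

The two reactions drawn here belong to one class: read from left to right, each is a 1,3-dipolar cycloaddition of a nitrone to an alkene.

The single change sits on N1: the ethyl member carries an ethyl group there, and the (methoxycarbonyl)methyl member carries a methylene carbon that leads on to a methyl ester. Everything else in the two drawings is the same. Each nitrone has C2, a plain methylene carbon, doubly bonded to N1, and O9 singly bonded to N1; N1 bears the formal positive charge and O9 the formal negative one. The partner in both reactions is cyclopropene, a three-membered ring made of C3, C4 and one methylene carbon, with a double bond between C3 and C4. Two bonds form in each reaction, C2-C3 and O9-C4. As drawn, no bond breaks: C2-N1 drops to a single bond, C3-C4 drops to a single bond, and the two formal charges are gone in the product. The varied group stands on N1, which keeps its three neighbours and lies next to both C2 and O9, the ends of the dipole. In the (methoxycarbonyl)methyl member, the methylene carbon separates the ester carbonyl from N1. Each product is a five-membered ring of N1, C2, C3, C4 and O9, fused at C3-C4 to the three-membered ring, with the varied group still on N1.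

All barriers here are electronic energies in the gas phase; either member's barrier starts from the separated molecules; two barriers that lie 1.0 kcal/mol or less apart count as too close to call; no structure is optimised anew for either level: the geometries are those of B3LYP-D3(BJ)/def2-SVP. The members are compared by their endo transition states, and the exo ones are left out. At M06-2X/def2-TZVP the calculation gives 6.9 kcal/mol for the ethyl member and 5.5 kcal/mol for the (methoxycarbonyl)methyl member: the two lie 1.4 kcal/mol apart, and the (methoxycarbonyl)methyl member has the lower barrier. For the ethyl member the barrier at ωB97M-V/def2-TZVP is 6.5 kcal/mol, for the (methoxycarbonyl)methyl member it is 5.1 kcal/mol; between the two lies a gap of 1.4 kcal/mol, the (methoxycarbonyl)methyl member being the lower. The barriers move by -0.4 kcal/mol for the ethyl member and by -0.4 kcal/mol for the (methoxycarbonyl)methyl member between M06-2X/def2-TZVP and ωB97M-V/def2-TZVP: taken as the (methoxycarbonyl)methyl member's barrier less the ethyl member's, the gap is -1.4 kcal/mol before the change and after, no move to the tenth. With 268 pairs of 330 reactions of this class counted, a gap moves by 0.2 kcal/mol in the median where a barrier moves by 0.7 kcal/mol (sizes alone), and by 0.5 kcal/mol or less in eight pairs of ten; of the 170 pairs whose gap is called at M06-2X/def2-TZVP, the order is kept at ωB97M-V/def2-TZVP by 159, turned round by none and too close to call for 11; the count holds this pair too. With a further pair of the class in view, what the gap is at M06-2X/def2-TZVP serves as the estimate at ωB97M-V/def2-TZVP, and 0.5 kcal/mol is what eight of ten keep within; the barriers themselves move at least twice as far: 0.7 kcal/mol in the median against 0.2 kcal/mol; these numbers are on the change of level alone, not on how true either level is. This pair's gap moves by 0.0 kcal/mol, within the 0.5 kcal/mol that eight of ten keep; the pair's order holds: the (methoxycarbonyl)methyl member has the lower barrier at M06-2X/def2-TZVP and at ωB97M-V/def2-TZVP.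

How often such an estimate holds was counted on some computed cases of the class; for further cases it may hold less often.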